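`CO/[C:4](=[N:9]\C)[N-:3][N+:5]#[C:2]c1ccc(C#N)cc1`

C2-N9, N3-C4, C2-N5 and C4-N9: which of these bonds has to be made, and which has to lose or gain order? You can read that off the reaction as drawn: `CO/[C:4](=[N:9]\C)[N-:3][N+:5]#[C:2]c1ccc(C#N)cc1>>CO[c:4]1[n:9](C)[c:2](-c2ccc(C#N)cc2)[n:5][n:3]1`. As drawn, from left to right, this step is a ring closure of an N-imidoyl nitrile imine to a 4H-1,2,4-triazole.

What is the reactant? It is an open chain with two formal charges. At one end, C2 carries a benzene ring with a cyano group in the para position, and C2 is triply bound to N5, which bears the positive charge. N5 is joined to N3, which bears the negative charge. N3 is joined in turn to C4. C4 carries a methoxy group and a double bond to N9, and N9 carries a methyl group.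

Where does the new bond go? Look at the two ends of the chain, C2 and N9. C2-N9 forms, and it is the one bond that forms in this step; as drawn, none breaks. What happens to the multiple bonds? C2-N5 drops to a double bond. C4-N9 drops to a single bond. N3-C4 rises to a double bond.

And what do you end up with? The product is `CO[c:4]1[n:3][n:5][c:2](-c2ccc(C#N)cc2)[n:9]1C`, a five-membered ring with no formal charge on any of its atoms. C2 now bears N9 beside its benzene ring, and N9 now stands between two ring carbons with its methyl group still on it.

Counted from the reactant at its lowest located minimum: electronic energies, gas phase, geometries from B3LYP-D3(BJ)/def2-SVP throughout. At B3LYP-D3(BJ)/def2-SVP this step's barrier is 5.4 kcal/mol, at B3LYP-D3(BJ)/def2-TZVP 5.6 kcal/mol: a move by +0.2 kcal/mol. That move has a median of -0.2 kcal/mol in its class (65 steps computed alike) and runs from -0.5 kcal/mol to +0.2 kcal/mol in eight of ten: this step lies at the upper edge of that span. The class's median move is small, -0.2 kcal/mol, so it is the allowance that counts; the barrier at B3LYP-D3(BJ)/def2-TZVP of a next step computed alike is estimated by its barrier at B3LYP-D3(BJ)/def2-SVP with the class's median added, give or take 0.4 kcal/mol: for eight of ten or more of the counted steps the allowance was enough. With nothing added this step's barriers at B3LYP-D3(BJ)/def2-SVP and at B3LYP-D3(BJ)/def2-TZVP lie 0.2 kcal/mol apart; the median puts the sum at 5.2 kcal/mol, a distance of 0.4 kcal/mol: within the allowance; for this one step adding the median widens the miss. The 65 steps counted include this step.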